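`[C-:9]#[O+:8].C[O:2][C:4](=O)C#N`

Two bonds have to be made, C4-C9 and C9-O2, and one has to go: C4-O2 breaks. The carbon C9 belongs to `[C-:9]#[O+:8]`, where it is bonded to O8 alone. In `C[O:2][C:4](=O)C#N`, the methoxy oxygen O2 sits on the carbonyl carbon C4, which also carries the cyano group.

What does that make of the two molecules? C9 enters between O2 and C4. In the product `C[O:2][C:9](=[O:8])[C:4](=O)C#N` the methoxy group stands on C9, C9 keeps O8 as its carbonyl oxygen, and C4 is left as a keto carbon between C9 and the cyano group.

Which atoms meet at the saddle point? C9, C4 and O2 form a three-membered ring there, and O8 hangs on C9 outside that ring.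

How high is the climb to this ring? A convention comes before any number: energies are given in electronic energy at B3LYP-D3(BJ)/def2-SVP in the gas phase, unless something else is named, and a barrier is counted from the separated molecules. The geometries of the saddle point and of the minima on both sides were optimised at B3LYP-D3(BJ)/def2-SVP, and on them the calculation finds a barrier in electronic energy above the separated molecules at B3LYP-D3(BJ)/def2-SVP in the gas phase that comes to 51.8 kcal/mol.

What do the other two levels make of the same structures? Each is a single point on those geometries. The one taken up next yields a barrier in electronic energy above the separated molecules at M06-2X/def2-TZVP//B3LYP-D3(BJ)/def2-SVP in the gas phase that comes to 60.8 kcal/mol. As for the difference, going from B3LYP-D3(BJ)/def2-SVP to M06-2X/def2-TZVP//B3LYP-D3(BJ)/def2-SVP, in electronic energy in the gas phase, raises the barrier, counted from the separated molecules, by 9.0 kcal/mol.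

And the remaining level? Here the result is a barrier in electronic energy above the separated molecules at ωB97M-V/def2-TZVP//B3LYP-D3(BJ)/def2-SVP in the gas phase that comes to 59.4 kcal/mol. Against the geometry's own level, going from B3LYP-D3(BJ)/def2-SVP to ωB97M-V/def2-TZVP//B3LYP-D3(BJ)/def2-SVP, in electronic energy in the gas phase, raises the barrier, counted from the separated molecules, by 7.6 kcal/mol.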